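`CO[C:2]1=[CH:6][C@@H:5](c2cccnc2)[C:9]1=O`

How can one small ring ketone open to two different alkenes, and what does a calculation tell me about them?

Good question, and a sharper one sits inside it: when C9-C5 breaks, how high is the barrier toward each alkene?

Take the structures in hand, since everything else grows from them. `COC1=C[C@@H](c2cccnc2)C1=O` is a four-membered ring that carries a ketone, a methoxy group and a pyridine ring. `COC1=C[C@H](c2cccnc2)C1=O` is the same ring, drawn with the opposite configuration at the carbon that bears the pyridine ring.

Now put the labels on, as in `CO[C:2]1=[CH:6][C@H:5](c2cccnc2)[C:9]1=O`. The methoxy group stands on C2. C6 carries a hydrogen and is doubly bonded to C2. C5 holds the pyridine ring, and C9 is the ketone carbon, joined to both C2 and C5.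

Here is the whole change toward the Z-alkene: `CO[C:2]1=[CH:6][C@H:5](c2cccnc2)[C:9]1=O>>CO[C:2](/[CH:6]=[CH:5]\c1cccnc1)=[C:9]=O`. Toward the E-alkene it is this: `CO[C:2]1=[CH:6][C@@H:5](c2cccnc2)[C:9]1=O>>CO[C:2](/[CH:6]=[CH:5]/c1cccnc1)=[C:9]=O`. The starting rings are drawn as mirror images, but the hand is arbitrary: either enantiomer can open to either alkene.

Read the bonds off those two drawings, one at a time. C9-C5 breaks, and the ring is gone. C9-C2 rises to a double bond. That gives the ketene end of the product, with C9 doubly bonded to both C2 and oxygen. C6-C5 rises to a double bond, and C2-C6 drops to a single bond.

Both paths change the same four bonds, then. They part at the new double bond between C5 and C6: in the Z-alkene the pyridine ring and C2 stand on the same side of it, and in the E-alkene on opposite sides.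

The drawings name the bonds, and they stop there. Three questions stay open. How far has each path come at its saddle point? How high is each barrier? And what, if anything, separates the two transition states?

Take position along the path to begin with, and a word on terms helps here: the bond orders are of Wiberg's kind, in the IAO basis and the charges are IAO charges, at B3LYP-D3(BJ)/def2-SVP. Going from the ring toward the ketene, the transition state is late in both paths.

Next come the heights, and they need a convention. What follows is electronic energy at ωB97M-V/def2-TZVP on geometries from B3LYP-D3(BJ)/def2-SVP in the gas phase wherever nothing else is named, with each barrier counted from the minimum at the reactant end of the path.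

Set the two paths next to each other: from the E-alkene path to the Z-alkene path the barrier in electronic energy above the minimum at the reactant end of the path at ωB97M-V/def2-TZVP//B3LYP-D3(BJ)/def2-SVP in the gas phase goes up by 5.2 kcal/mol, from 29.1 kcal/mol to 34.3 kcal/mol. That brings us to the fork itself, where the E-alkene path is favoured over the Z-alkene path, of the paths computed.

What about the far end of each path, the open ketene? The reaction energy in electronic energy between the minima at the two ends of the path at ωB97M-V/def2-TZVP//B3LYP-D3(BJ)/def2-SVP in the gas phase on the Z-alkene path, 14.4 kcal/mol, is higher than that on the E-alkene path, 10.7 kcal/mol.

Then we return to the saddle points, where the breaking bond and its two carbons are the place to look. The two paths are about the same in the share of its change in bond order that C9-C5 has made, the charge on C9 and the charge on C5, all at the transition state.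

One further view remains open to you: the same two climbs, measured with the method that made the geometries. That method has a barrier on the Z-alkene path of 29.2 kcal/mol in electronic energy above the minimum at the reactant end of the path at B3LYP-D3(BJ)/def2-SVP in the gas phase. Beside it stands a barrier on the E-alkene path of 23.5 kcal/mol in electronic energy above the minimum at the reactant end of the path at B3LYP-D3(BJ)/def2-SVP in the gas phase.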